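How much of its old bond and how much of its new one does the silicon carry at the top of the climb as it crosses an allyl chain from end to end? Let us put the step on the board: `C/[CH:4]=[CH:8]/[CH2:7][SiH2:9]c1ccncc1>>C[C@@H:4]([CH:8]=[CH2:7])[SiH2:9]c1ccncc1`. The step drawn here, read from left to right, is a 1,3-silyl shift of an allylsilane.

We read the left side along the chain. C4 bears a methyl group and is double-bonded to C8, C8 is joined to the methylene carbon C7, and C7 carries Si9. That silicon has two hydrogens and a pyridine ring, attached through the ring carbon opposite the nitrogen. On the right, Si9 sits on C4, and C7 is a terminal methylene. So Si9-C4 forms and Si9-C7 breaks, while C7-C8 rises to a double bond and C8-C4 drops to a single bond.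

That leaves us with some open questions. Does the path pause anywhere between the two ends? Which silicon-carbon bond has come further at the saddle point? What happens to the charge on silicon? And how high is the climb?

We take the path as a whole. Along the path the bonds change in one stage.

Now the geometry. In the reactant we have Si9-C7 at 1.90 Å at the reactant end of the path. The saddle point, with a single imaginary frequency of 377i cm-1, shows 2.28 Å for Si9-C4 and 2.33 Å for Si9-C7 at the transition state. The product has Si9-C4 at 1.91 Å at the product end of the path.

To turn geometry into progress we need one definition: by bond order is meant the Wiberg bond order in the IAO basis, by charge the IAO charge, at B3LYP-D3(BJ)/def2-SVP. The saddle point has an Si9-C4 bond order of 0.29 at the transition state and an Si9-C7 bond order of 0.27. Si9-C4 has made 31% of its change in bond order, and Si9-C7 has made 72% of its change in bond order. At the transition state, Si9-C4 is less advanced than Si9-C7.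

What about the carbon chain beneath the silicon? Here we find a C7-C8 bond order of 1.28 at the transition state and a C8-C4 bond order of 1.29.

Where between reactant and product does this structure lie? The two forming and breaking bonds have made 52% of their change in bond order on average. This is a central transition state.

Does the migrating silicon keep its charge on the way up? The calculation places 0.78 e on Si9 at the reactant end of the path and 0.86 e on Si9 at the transition state.

Now we can put a height on the climb, and one statement of terms comes with it: what follows is free energy (low modes after Grimme, 1 M) at ωB97M-V/def2-TZVP on geometries from B3LYP-D3(BJ)/def2-SVP in the gas phase wherever nothing else is named, with each barrier counted from the minimum at the reactant end of the path. For this shift the calculation gives a 45.6 kcal/mol barrier in free energy (low modes after Grimme, 1 M) above the minimum at the reactant end of the path at ωB97M-V/def2-TZVP//B3LYP-D3(BJ)/def2-SVP in the gas phase.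

Where does the step end? We close the profile with a reaction energy in free energy (low modes after Grimme, 1 M) between the minima at the two ends of the path at ωB97M-V/def2-TZVP//B3LYP-D3(BJ)/def2-SVP in the gas phase that comes to 3.6 kcal/mol.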